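Let us start with what the forecaster could see: the drawn reaction `c1cc[c:8]([O:2]/[CH:9]=[N:7]/C2OCCO2)cc1>>c1cc[c:8]([N:7](C2OCCO2)[CH:9]=[O:2])cc1`, the bonds that change, the level, the medium and the question. Every number of the calculation stays hidden from it. As drawn, from left to right, this step is a Chapman rearrangement. Reading the drawing from the left, we have C8 of a phenyl ring bonded to O2, O2 bonded to C9, and C9 double-bonded to N7. N7 carries a five-membered ring with two oxygens in it. On the right, N7 holds the phenyl ring and that five-membered ring, and C9 is a carbonyl carbon with O2 on it. So C8-N7 forms and C8-O2 breaks, while O2-C9 rises to a double bond and C9-N7 drops to a single bond.

Now we follow its reasoning. The forecaster pictured N7 reaching C8 through a tight cyclic arrangement of C8, O2, C9 and N7. It reasoned that C8 would be a poor electrophile, since it saw no electron-withdrawing substituent on the phenyl ring. It argued that C8 would have to become roughly tetrahedral at the transition state. It thought that the tight arrangement would force N7 to approach C8 at an awkward angle, with considerable bending at C9. The substituent on N7 was thought to be mildly withdrawing, and it should make N7 slightly less nucleophilic. The forecaster concluded that nothing here would speed the step and put a figure on the barrier. It expected C8-N7 to be long at the transition state, and it expected C8-O2 to be stretched beyond a normal aryl ether bond yet slightly shorter than C8-N7. The forecaster reasoned that the two partial bonds would be comparably developed, so the transition state should sit centrally between reactant and product.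

Now the calculation. The path has a single stage. Take the carbon-nitrogen bond. The path ends at a C8-N7 distance of 1.43 Å at the product end of the path, and at the saddle point we find a C8-N7 distance of 1.91 Å at the transition state. The forecast of 1.98 Å for C8-N7 is 0.07 Å longer than the calculated value and counts as a hit. On the oxygen side we begin from a C8-O2 distance of 1.39 Å at the reactant end of the path and arrive at a C8-O2 distance of 1.80 Å at the transition state. The forecast of 1.90 Å for C8-O2 is 0.10 Å longer than the calculated value and counts as a hit.

How far have these bonds come at the saddle point? We need our yardstick on the board: bond orders are Wiberg bond orders in the IAO basis and charges are IAO charges, at B3LYP-D3(BJ)/def2-SVP. The optimised structure carries C8-N7 with a bond order of 0.47 at the transition state and C8-O2 with a bond order of 0.51. Around C9 that structure has O2-C9 with a bond order of 1.35 and C9-N7 with a bond order of 1.56. The two forming and breaking bonds have made 48% of their change in bond order on average. As for the look of the saddle point, the blind forecast that the transition state would be central holds: this is a central transition state.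

We can also set the charges on the two heteroatoms beside their starting values. Oxygen shows -0.29 e on O2 at the reactant end of the path and -0.39 e on O2 at the transition state. Nitrogen shows -0.36 e on N7 at the reactant end of the path and -0.29 e on N7 at the transition state.

We turn to the energies and agree on terms: unless something else is named, an energy here is a free energy (low modes after Grimme, 1 atm) at ωB97M-V/def2-TZVP on geometries from B3LYP-D3(BJ)/def2-SVP in the gas phase, and a barrier is counted from the reactant at its lowest located minimum. What is the balance of the whole step? In the calculation we have a reaction energy in free energy (low modes after Grimme, 1 atm) between the separate, relaxed molecules of the two sides at ωB97M-V/def2-TZVP//B3LYP-D3(BJ)/def2-SVP in the gas phase that comes to -19.9 kcal/mol. What does a continuum around the molecule do to the climb? Going from the gas phase to the SMD (solvation model based on density) continuum model of acetonitrile at B3LYP-D3(BJ)/def2-SVP, in electronic energy, lowers the barrier, counted from the reactant at its lowest located minimum, by 2.2 kcal/mol. And going from the gas phase to the SMD (solvation model based on density) continuum model of toluene at B3LYP-D3(BJ)/def2-SVP, in electronic energy, moves the barrier, counted from the reactant at its lowest located minimum, by 1.0 kcal/mol, which counts as about the same. Now the height itself. Keeping the structures of the saddle point and of the minima on both sides as B3LYP-D3(BJ)/def2-SVP gave them, the barrier in free energy (low modes after Grimme, 1 atm) above the reactant at its lowest located minimum in the gas phase is 42.7 kcal/mol at B3LYP-D3(BJ)/def2-SVP, 41.9 kcal/mol at B3LYP-D3(BJ)/6-31G(d), 42.8 kcal/mol at PBE0-D3(BJ)/def2-SVP, 41.7 kcal/mol at ωB97X-D/6-311+G(d,p) and 42.3 kcal/mol at ωB97M-V/def2-TZVP. The blind forecast of 39.0 kcal/mol for the barrier in free energy (low modes after Grimme, 1 atm) above the reactant at its lowest located minimum at ωB97M-V/def2-TZVP//B3LYP-D3(BJ)/def2-SVP in the gas phase lies 3.3 kcal/mol under the calculated value.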